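Consider first what a forecaster had before it in this case, and what it lacked. It had the drawn structures of the reactant and the product, the bonds that change, the level of theory and the medium. It had no number from the calculation: no energy, no distance and no bond order.

The step under discussion is `COc1cccc([C:4](=[CH2:8])[CH2:1][Se@@:3](C)=[O:2])c1>>COc1cccc([C:4]([CH2:8][O:2][Se:3]C)=[CH2:1])c1`. As drawn, from left to right, this step is a [2,3]-sigmatropic rearrangement of an allylic sulfoxide or selenoxide (the Mislow-Evans type).

Read from left to right, the reactant carries selenium on the methylene carbon C1, and that selenium bears a methyl group and the oxygen O2. C1 is joined to C4, which holds the aryl ring with its methoxy group and is double-bonded to the terminal carbon C8. On the right-hand side, O2 is bonded to both Se3 and C8, and Se3 still carries its methyl group. The drawing therefore demands two changes of connection: C8-O2 forms and C1-Se3 breaks. In the same step, C8-C4 drops to a single bond, C4-C1 rises to a double bond, and Se3-O2 drops to a single bond. The atoms C1, Se3, O2, C8 and C4 make up a ring of five atoms at the transition state.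

From these structures the forecaster reasoned that the long, weak carbon-selenium bond and the very polar selenium-oxygen bond would make the rearrangement intrinsically easy. It judged that the oxygen would act as a nucleophile and that the selenium would readily give up its bond to carbon. The forecaster judged that the methoxy group would change the barrier little, since it should stabilise both alkenes about equally. The forecaster argued that the strong new carbon-oxygen bond would make the step clearly downhill. The forecaster inferred that this release of energy would place the transition state on the early side. The carbon-selenium bond should then be only modestly stretched, and the carbon-oxygen bond should still be long. The forecaster also expected that distance to be short enough for substantial overlap. The forecaster concluded that the barrier should be low.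

The calculated path can now be taken point by point. The transition state has a single imaginary frequency of 279i cm-1. Along the path the bonds change in one stage.

The first question is the height of the climb. The level is ωB97M-V/def2-TZVP//B3LYP-D3(BJ)/def2-SVP in the gas phase, the energies are given in electronic energy and a barrier is counted from the reactant at its lowest located minimum, unless something else is named. The computed step requires a 19.7 kcal/mol barrier in electronic energy above the reactant at its lowest located minimum at ωB97M-V/def2-TZVP//B3LYP-D3(BJ)/def2-SVP in the gas phase. The blind forecast of 13.0 kcal/mol for the barrier in electronic energy above the reactant at its lowest located minimum at ωB97M-V/def2-TZVP//B3LYP-D3(BJ)/def2-SVP in the gas phase lies 6.7 kcal/mol under the calculated value. The energy balance of the step as a whole is a -11.6 kcal/mol reaction energy in electronic energy between the reactant and the product, each at its lowest located minimum at ωB97M-V/def2-TZVP//B3LYP-D3(BJ)/def2-SVP in the gas phase.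

The geometry of the two bonds named at the outset comes next. The bond that breaks starts as C1-Se3 at 2.02 Å at the reactant end of the path. The optimised structure then has C1-Se3 at 2.47 Å at the transition state. The forecast of 2.35 Å for C1-Se3 is 0.12 Å shorter than the calculated value and counts as a hit. The forming bond appears in that structure as C8-O2 at 2.11 Å. The forecast of 2.15 Å for C8-O2 is 0.04 Å longer than the calculated value and counts as a hit. The path ends with C8-O2 at 1.42 Å at the product end of the path.

Distances alone leave open how far the electrons have moved, and for that question the bond orders are of Wiberg's kind, in the IAO basis and the charges are IAO charges, at B3LYP-D3(BJ)/def2-SVP. The ring of five reacting atoms carries C8-O2 with a bond order of 0.34 at the transition state and C1-Se3 with a bond order of 0.43. Alongside these stand C4-C1 with a bond order of 1.36, C8-C4 with a bond order of 1.46 and Se3-O2 with a bond order of 1.17.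

For the charges, the two bonded atoms of the selenium-oxygen unit begin with a charge of 1.09 e on Se3 at the reactant end of the path and a charge of -0.87 e on O2. The same pair then carries a charge of 0.77 e on Se3 at the transition state and a charge of -0.71 e on O2. The two terminal carbons begin with a charge of -0.40 e on C1 at the reactant end of the path and a charge of -0.28 e on C8. This pair then carries a charge of -0.30 e on C1 at the transition state and a charge of -0.17 e on C8.

Measured by bond order, C8-O2 stands at 33% of its change in bond order, and C1-Se3 stands at 47% of its change in bond order. The two forming and breaking bonds have made 40% of their change in bond order on average. A separate view comes from the vibration at the saddle point, where of the stretching of the two forming and breaking bonds in the imaginary mode, C8-O2 makes up 73% and of the stretching of the two forming and breaking bonds in the imaginary mode, C1-Se3 makes up 27%. On the question of where the saddle point lies along the path, the blind forecast that the transition state would be early holds: this is an early transition state.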